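Read from left to right, `[H]/[O+]=[C-:1]\[NH:7][C:5](N)=O>>[H]/[N:7]=[C:1](\O)[C:5](N)=O` places an oxygen on C1 that bears one hydrogen and the formal positive charge, while C1 itself bears the formal negative charge. N7 holds one hydrogen and links C1 to C5. C5 carries an amino group and a carbonyl oxygen. On the right, C5 is bonded to C1, and N7 keeps its hydrogen as the end of a double bond to C1. The oxygen on C1 is now a neutral hydroxy group, and the formal charges are gone. C5-C1 forms, C5-N7 breaks, C1-N7 rises to a double bond, and the bond from C1 to its oxygen drops to a single bond. The group on C5 thus passes from nitrogen to the neighbouring carbon, and the reacting atoms C1, N7 and C5 form a ring of three atoms at the transition state.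

What lengths do the two bonds reach on the way? The ends of the path frame the question with C5-N7 at 1.44 Å at the reactant end of the path and C5-C1 at 1.53 Å at the product end of the path. The saddle point has a single imaginary frequency of 574i cm-1, and the optimised structure there shows C5-C1 at 1.73 Å and C5-N7 at 1.69 Å at the transition state. By bond order is meant the Wiberg bond order in the IAO basis, by charge the IAO charge, at B3LYP-D3(BJ)/def2-SVP. How far has each bond travelled at this point? The structure carries a bond order of 0.55 for C5-C1 at the transition state, a bond order of 0.53 for C5-N7 and a bond order of 1.53 for C1-N7. C5-C1 has made 60% of its change in bond order, and C5-N7 has made 46% of its change in bond order. Where does this put the saddle point between reactant and product? The saddle point is central, and along the path the bonds change in one stage.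

How does charge shift between the two atoms of the C1-N7 bond while C5 crosses over? The calculation sets C1 with a charge of 0.03 e at the reactant end of the path beside C1 with a charge of 0.18 e at the transition state. For the nitrogen, the pair is N7 with a charge of -0.28 e at the reactant end of the path and N7 with a charge of -0.38 e at the transition state.

How high is the climb to this structure? Unless something else is named, an energy here is an electronic energy at M06-2X/def2-TZVP on geometries from B3LYP-D3(BJ)/def2-SVP in the gas phase, and a barrier is counted from the minimum at the reactant end of the path. In the computed profile, on the geometries optimised at B3LYP-D3(BJ)/def2-SVP, the saddle point's and those of the minima on both sides, the barrier in electronic energy above the minimum at the reactant end of the path in the gas phase comes to 45.8 kcal/mol at B3LYP-D3(BJ)/def2-SVP, 46.0 kcal/mol at ωB97M-V/def2-TZVP and 45.7 kcal/mol at M06-2X/def2-TZVP. Where does the step end? The path closes with a -21.8 kcal/mol reaction energy in electronic energy between the minima at the two ends of the path at M06-2X/def2-TZVP//B3LYP-D3(BJ)/def2-SVP in the gas phase.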